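`[CH2:8]=[CH:3][CH:6]=[CH2:7].COC(=O)[C:9](Cl)=[CH2:5]`

The question is this: in one ring closure run with four dienophiles that differ only in the group on C9, how high is each barrier, and which other quantity changes from member to member along with it?

Two bonds have to be made in `[CH2:8]=[CH:3][CH:6]=[CH2:7].COC(=O)[C:9](Cl)=[CH2:5]>>COC(=O)[C@@:9]1(Cl)[CH2:7][CH:6]=[CH:3][CH2:8][CH2:5]1`, C8-C5 and C7-C9, and this drawing of the chloro member serves for all four members, apart from the group on C9. C8-C5 joins a methylene end of the diene to the methylene end of the dienophile. C7-C9 joins the other methylene end of the diene to the substituted carbon of the dienophile. As drawn, C8-C3, C6-C7 and C5-C9 each drop to a single bond, and C3-C6 rises to a double bond. The reacting atoms C8, C3, C6, C7, C9 and C5 form a ring of six atoms. The product `COC(=O)[C@@:9]1(Cl)[CH2:7][CH:6]=[CH:3][CH2:8][CH2:5]1` carries that ring, with its double bond between C3 and C6 and with the methoxycarbonyl group and the chlorine both on C9.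

What differs between the members? The diene `[CH2:8]=[CH:3][CH:6]=[CH2:7]` is the same molecule in every member, and every dienophile keeps its methylene end C5 and its methoxycarbonyl group on C9. Only the second group on C9 changes: chloro in `[CH2:5]=[C:9](Cl)C(=O)OC`, bromo in `[CH2:5]=[C:9](Br)C(=O)OC`, methylthio in `[CH2:5]=[C:9](SC)C(=O)OC` and hydroxymethyl in `[CH2:5]=[C:9](CO)C(=O)OC`. The group that varies sits directly on a reacting atom, at one end of C7-C9 and at one end of the drawn double bond C5-C9. C8 and C5 carry hydrogens alone beyond their carbon neighbours. The structures fall into three groups by the atom bonded to C9. In the chloro and bromo members that atom is a halogen with nothing further attached. In the methylthio member it is a sulfur that carries a methyl group. In the hydroxymethyl member it is a carbon with an oxygen attached to it. In each product C9 is bonded to four atoms, none of them hydrogen, while C5, C7 and C8 end as ring methylene carbons.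

Three questions follow. How high is the barrier in each member? Does a second quantity change along with it, be it the reaction energy, the lengths of the new bonds at the transition state, or how far each bond has come there? And do the two new bonds stand in the same relation in all members?

Begin with the height of the climb. The setting, unless another is named: electronic energy, ωB97M-V/def2-TZVP//B3LYP-D3(BJ)/def2-SVP, the gas phase, with a barrier measured from the separated molecules. Each member's transition state is the exo one; the endo paths are not compared here. Among the chloro and bromo members, the barrier in electronic energy above the separated molecules at ωB97M-V/def2-TZVP//B3LYP-D3(BJ)/def2-SVP in the gas phase for the chloro member, 17.9 kcal/mol, and that for the bromo member, 17.5 kcal/mol, are about the same. Turning to the methylthio and hydroxymethyl members, the barrier in electronic energy above the separated molecules at ωB97M-V/def2-TZVP//B3LYP-D3(BJ)/def2-SVP in the gas phase for the methylthio member, 17.0 kcal/mol, is lower than that for the hydroxymethyl member, 18.2 kcal/mol. The four values leave a range of 1.2 kcal/mol between the lowest and the highest value of the barrier in electronic energy above the separated molecules at ωB97M-V/def2-TZVP//B3LYP-D3(BJ)/def2-SVP in the gas phase in the series. Beside it stands a range of 2.9 kcal/mol between the lowest and the highest value of the barrier in electronic energy above the separated molecules at B3LYP-D3(BJ)/def2-SVP in the gas phase in the series.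

Now the reaction energy, the quantity that compares the two ends of the path. In rising order of the reaction energy in electronic energy between the separate, relaxed molecules of the two sides at ωB97M-V/def2-TZVP//B3LYP-D3(BJ)/def2-SVP in the gas phase: the bromo member, -50.3 kcal/mol, and the chloro member, -49.5 kcal/mol, about the same; the methylthio member, -48.3 kcal/mol; the hydroxymethyl member, -47.2 kcal/mol.

Next come the two new bonds at the saddle point. What length has the bond between the two methylene ends? In rising order of the length of C8-C5 at the transition state: the methylthio member, 1.97 Å; the bromo member, 2.07 Å, and the chloro member, 2.07 Å, about the same; the hydroxymethyl member, 2.12 Å. And the bond that reaches the substituted carbon? In rising order of the length of C7-C9 at the transition state: the chloro member, 2.50 Å, and the hydroxymethyl member, 2.50 Å, and the bromo member, 2.51 Å, about the same; the methylthio member, 2.96 Å.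

How far has each bond come in terms of its order? Bond orders are Wiberg bond orders in the IAO basis, at B3LYP-D3(BJ)/def2-SVP. Start with the bond that reaches the substituted carbon. In rising order of the share of its change in bond order that C7-C9 has made at the transition state: the methylthio member, 12%; the bromo member, 24%, and the chloro member, 24%, and the hydroxymethyl member, 24%, about the same. The bond between the methylene ends comes member by member. C8-C5 has made 45% of its change in bond order at the transition state of the chloro member, and C8-C5 has made 46% of its change in bond order at the transition state of the bromo member. C8-C5 has made 50% of its change in bond order at the transition state of the methylthio member, and C8-C5 has made 42% of its change in bond order at the transition state of the hydroxymethyl member.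

Which of the two bonds has come further in each member? C8-C5 is further along than C7-C9 at the transition state of the chloro member, and C8-C5 is further along than C7-C9 at the transition state of the bromo member. C8-C5 is further along than C7-C9 at the transition state of the hydroxymethyl member, and at the transition state of the methylthio member, C8-C5 is further along than C7-C9.

And where on the path do these saddle points stand? The transition state is early in all four members.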